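How high is the barrier when an aryl radical closes onto its own allyl group? Read the step as drawn: `c1(c(cc2c([c:2]1)[C@H]1N(S(=O)(=O)C)C[C@@H]2c2c(c(OC)c(cc2CC1)OC)OC)OC)OC[CH:3]=[CH2:8]>>c1(c2c(CC[C@@H]3N(C[C@H]2c2cc(c4OC[CH:3][CH2:8][c:2]4c32)OC)S(C)(=O)=O)cc(OC)c1OC)OC`

The drawing shows a six-membered ring closure by an aryl radical on an allyl group.

Start on the left. What does C2 carry? C2 is the ring carbon with the unpaired electron, and it bears no hydrogen. One neighbour of C2 holds an oxygen, and that oxygen carries the allyl group: a methylene, then C3, then the terminal methylene C8. The ring carbon beyond it holds a methoxy group. C3 and C8 are joined by the double bond.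

Which bonds must change? One bond forms, C8-C2. C8-C3 drops to a single bond. On the right, C3 carries the unpaired electron.

So how far apart are C8 and C2 at the saddle point, and how much of the double bond is left there? Begin with the double bond, C8-C3 at 1.32 Å in the path's first minimum. The calculation returns C8-C2 at 2.34 Å at the transition state, beside C8-C3 measuring 1.34 Å in the transition state. The new ring shows C8-C2 at 1.51 Å at the path's product end, with a C8-C3 distance of 1.48 Å at the path's end.

Now the energies: the zero is the starting minimum, with gas-phase free energy (Grimme's treatment of low modes, 1 atm and 298 K). A neural network potential named OrbMol v2 supplied coordinates and energies. How high is the climb? The computation yields a barrier that comes to 7.5 kcal/mol. And where does the step end? It comes out with a reaction energy of -36.2 kcal/mol between the minima at either end. One starting conformer stands behind the barrier. The potential approximates ωB97M-V/def2-TZVPD.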